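`C[C:4](=[O:8])[C:3](c1ccco1)=[C:5]=[O:9].[CH2:1]=[O:10]>>C[C:4]1=[C:3](c2ccco2)[C:5](=[O:9])[O:10][CH2:1][O:8]1`

`C[C:4](=[O:8])[C:3](C1OCCO1)=[C:5]=[O:9].[CH2:1]=[O:10]>>C[C:4]1=[C:3](C2OCCO2)[C:5](=[O:9])[O:10][CH2:1][O:8]1`

One class holds both reactions shown: taken from left to right as drawn, either one is a [4+2] cycloaddition of an alpha-oxoketene with a carbonyl compound to a 1,3-dioxin-4-one.

The two structures differ in one group, the group on C3: a 2-furyl group in the 2-furyl member and a 1,3-dioxolan-2-yl group in the 1,3-dioxolan-2-yl member. The left-hand side of each reaction holds two molecules. One is the alpha-oxoketene, in which C3 is double-bonded to C5, C5 is double-bonded to O9, and C3 also carries C4, a carbonyl carbon with a methyl group and a double bond to O8. The other is formaldehyde, with a double bond between C1 and O10. The right-hand side holds one molecule, with a six-membered ring of C4, C3, C5, O10, C1 and O8. Two bonds are new on that side: O8-C1 and C5-O10. No link between two atoms is gone. O8-C4, C3-C5 and C1-O10 each drop to a single bond, and C4-C3 rises to a double bond. On both sides the changed group is attached directly to C3, an atom whose bonds change. On the right-hand side it stands outside the ring, and its own atoms have none of the bonds that change.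

A difference of 1.0 kcal/mol or less is too close to call; above that, the lower reaction energy is the more negative or less positive one; both reaction energies are defined alike: the difference between the separate, relaxed molecules of the two sides, with the left-hand side subtracted; only the kind of energy changes; level and medium stay B3LYP-D3(BJ)/def2-SVP and the gas phase; structures are not part of the comparison: reactants and products are those of B3LYP-D3(BJ)/def2-SVP, and so are the harmonic frequencies; each free energy is that of ideal gases at 1 atm and 298.15 K; two molecules end as one in both reactions: translation and rotation are given up for vibration, a loss of entropy that the free energy counts and the electronic energy does not.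

In electronic energy the 2-furyl member shows a reaction energy of -39.0 kcal/mol, the 1,3-dioxolan-2-yl member one of -37.0 kcal/mol; the two differ by 2.0 kcal/mol, with the 2-furyl member the lower.

For the reaction energy in free energy the calculation returns -19.3 kcal/mol for the 2-furyl member and -18.5 kcal/mol for the 1,3-dioxolan-2-yl member; neither is named as the lower, since 0.8 kcal/mol is too close to call.

On paper, the 1,3-dioxolan-2-yl member's reaction forwards and the 2-furyl member's backwards add up to an exchange, whose energy is the 1,3-dioxolan-2-yl member's reaction energy less the 2-furyl member's.

From electronic energy to free energy, +19.7 kcal/mol is the shift of the 2-furyl member's reaction energy and +18.5 kcal/mol that of the 1,3-dioxolan-2-yl member's; the difference reads +2.0 kcal/mol in electronic energy and +0.8 kcal/mol in free energy and so changes by 1.2 kcal/mol.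

The count for this class covers 824 pairs built from 468 reactions: signs aside, the median is 19.7 kcal/mol for a reaction energy's shift and 0.4 kcal/mol for a difference's change, and 0.8 kcal/mol bounds the change in eight pairs out of ten; a lower member is named in electronic energy in 551 pairs; in free energy that member stays lower in 498, gives way in 3, and the call is too close in 50; this pair was itself counted.

Given a further pair from this class, carry the difference in electronic energy over unchanged; eight times out of ten the difference in free energy lies within 0.8 kcal/mol of that; in 498 of the 551 ranked pairs the lower member stays the same; for a single reaction energy the median shift is 19.7 kcal/mol, two times the difference's 0.4 kcal/mol or more; what is measured is the change of the kind of energy, not the error of the harmonic treatment.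

Carried over unchanged, this pair's difference would be off by 1.2 kcal/mol, outside the 0.8 kcal/mol allowed; in electronic energy the lower reaction energy belongs to the 2-furyl member; in free energy the call is too close.

How often such an estimate holds was counted on some computed cases of the class; for further cases it may hold less often.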